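`[Pd+:6]([c:4]1ccc2nc(NC(=O)c3ccc(C(C)(C)C)cc3)cn2c1)(<-[P:2](C)(C)c1ccccc1)<-[OH:5][B-:1]1([c:3]2ccc(F)cc2)OCCO1`

Two aryl groups meet in this step. The first sits on palladium through C4: a fused pair of rings, one six-membered and one five-membered, sharing a nitrogen, with an amide on the five-membered ring leading to a benzene ring that carries a tertiary butyl group. The second sits on boron through C3: a phenyl ring with fluorine on the carbon across from C3.

`[Pd+:6]([c:4]1ccc2nc(NC(=O)c3ccc(C(C)(C)C)cc3)cn2c1)(<-[P:2](C)(C)c1ccccc1)<-[OH:5][B-:1]1([c:3]2ccc(F)cc2)OCCO1>>[Pd:6]([c:4]1ccc2nc(NC(=O)c3ccc(C(C)(C)C)cc3)cn2c1)(<-[P:2](C)(C)c1ccccc1)([c:3]1ccc(F)cc1)<-[OH:5][B:1]1OCCO1`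

Now look at what holds the two metal-side partners together. In the start, B1 carries four groups: C3, O5, and the two oxygens of a five-membered ring completed by two carbons. O5 carries a hydrogen and sits on both B1 and Pd6, forming a bridge between them. The start drawing puts a plus charge on Pd6 and a minus charge on B1. In the end drawing both charges are gone, and B1 holds three oxygens. Pd6 carries dimethylphenylphosphine through P2. The step is an aryl transfer from boron to palladium (a transmetalation). One bond is made, Pd6-C3, and one is lost, C3-B1.

The drawing leaves several things open. How do the groups lie around Pd6 as the fluorophenyl ring crosses over? How far along is the transfer at the top of the path? What happens at boron, and to the bonds that stay on the metal? What does the crossing cost, and where does it end up?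

Around Pd6, C3 faces P2 and O5 faces C4 at the transition state. Take the moving carbon first. Pd6-C3 goes from 2.34 Å in the form it leaves to 2.15 Å at the transition state and to 2.04 Å in the form it reaches. In the form it leaves C3-B1 is 1.64 Å, at the transition state 2.00 Å. Boron has its own story to tell. B1-O5 is 1.56 Å in the form it leaves, 1.46 Å at the transition state and 1.39 Å in the form it reaches. The total of the angles between the oxygens at B1 reads 342° at the transition state, against 325° in the form it leaves and 360° in the form it reaches. Besides Pd6-O5, two bonds at Pd6 stay in place through the whole step. In the form it leaves Pd6-P2 is 2.23 Å, at the transition state 2.29 Å, in the form it reaches 2.35 Å. Pd6-C4 moves from 1.99 Å through 1.99 Å at the transition state to 1.98 Å.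

Now the energies, with a word on how to read them. Read each energy as a gas-phase electronic energy and each barrier as the height above the first minimum. OrbMol v2, a neural network potential taught on ωB97M-V/def2-TZVPD results, gave the structures and energies; only one starting conformer was followed. The path from the start crosses an 11.6 kcal/mol barrier. Counted from the start, the final form is 1.3 kcal/mol lower. The final form sits behind a return barrier of 12.9 kcal/mol. How the boronate binds, and what follows this step, was not computed.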